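Question: when fluoride displaces bromide from bromocyclohexane, how high is the barrier, how long are the two changing bonds at the transition state, and where along the way does that transition state lie?

The forecaster could see the two drawn structures, the two bonds that change, the level and the medium. It could see no computed length, charge or energy. The reaction as drawn is `[F-:1].C1CC[CH:4]([Br:7])CC1>>C1CC[CH:4]([F:1])CC1.[Br-:7]`, and partner A is `[F-:1]`, which bears F1, and partner B is `[Br:7][CH:4]1CCCCC1`, which bears C4 and Br7. C4 is a ring carbon of a six-membered ring, and it carries one hydrogen and the bromine. F1-C4 forms and C4-Br7 breaks, and nothing else in the drawing changes.

The forecaster pictured a substitution in which the fluoride would come in opposite the departing bromide. It reasoned that a ring-bound secondary carbon should cost more than an open-chain primary one. It also reasoned that the fluoride should be quite reactive in this medium and that the bromide should leave readily. The forecaster argued that the barrier would be counted from the complex of ion and molecule, and that the continuum should damp the stabilisation of that complex. From these points the forecaster concluded that the barrier should be moderate.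

For the geometry the forecaster reasoned that a strong bond would be made at the cost of a weaker one. It expected the bond to bromine to be clearly stretched at the saddle point. It expected the bond to fluorine to be still long there, since the incoming ion was thought to be some way from its final distance. The forecaster judged that both bonds would be stretched by like fractions, so the transition state should be central.

Now the calculation, beginning with the geometry. In the starting minimum the optimised structure has C4-Br7 measuring 2.04 Å at the reactant end of the path, and the saddle point shows C4-Br7 measuring 2.69 Å at the transition state. On this distance, the forecast of 2.45 Å for C4-Br7 was 0.24 Å too short. The bond to fluorine is taken up next: the optimised saddle point has F1-C4 measuring 2.26 Å, against F1-C4 measuring 1.43 Å at the product end of the path. The blind forecast of 2.05 Å for F1-C4 at the transition state was 0.21 Å too short. Against the guess of like fractions, the computed lengths show F1-C4 stretched by a larger fraction than C4-Br7.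

How far has each bond come by a count of electrons? A convention is needed here: bond orders are Wiberg bond orders in the IAO basis and charges are IAO charges, at B3LYP-D3(BJ)/ma-def2-SVP (with p functions on hydrogen). The saddle point has F1-C4 with a bond order of 0.19 at the transition state and C4-Br7 with a bond order of 0.35. Put as progress, F1-C4 has made 23% of its change in bond order, while C4-Br7 has made 62% of its change in bond order. In the sequence of events, along the path F1-C4 lags behind C4-Br7, and the path has a single stage. The charges can be followed atom by atom. Fluorine goes from F1 with a charge of -0.99 e at the reactant end of the path to F1 with a charge of -0.84 e at the transition state. Bromine goes from Br7 with a charge of -0.20 e at the reactant end of the path to Br7 with a charge of -0.73 e at the transition state. For the two bonds as a pair, on average the two forming and breaking bonds stand at 43% of their change in bond order. Regarding the place of the saddle point along the way, the blind forecast that the transition state would be central holds: the transition state is central.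

The energies remain, and they too need a convention: unless something else is named, an energy here is an electronic energy at ωB97M-V/def2-TZVP on geometries from B3LYP-D3(BJ)/ma-def2-SVP (with p functions on hydrogen) in a conductor-like polarizable continuum model of acetonitrile, and a barrier is counted from the complex of the two partners; the geometries were optimised in that medium too. From one end of the path to the other the calculation finds a reaction energy in electronic energy between the minima at the two ends of the path at ωB97M-V/def2-TZVP//B3LYP-D3(BJ)/ma-def2-SVP (with p functions on hydrogen) in a conductor-like polarizable continuum model of acetonitrile that comes to -31.4 kcal/mol. The climb to the saddle point comes out as a barrier in electronic energy above the complex of the two partners at ωB97M-V/def2-TZVP//B3LYP-D3(BJ)/ma-def2-SVP (with p functions on hydrogen) in a conductor-like polarizable continuum model of acetonitrile that comes to 12.5 kcal/mol. As to that height, the blind forecast of 22.0 kcal/mol for the barrier in electronic energy above the complex of the two partners at ωB97M-V/def2-TZVP//B3LYP-D3(BJ)/ma-def2-SVP (with p functions on hydrogen) in a conductor-like polarizable continuum model of acetonitrile was 9.5 kcal/mol too high.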